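Take the drawn reaction, `C(Oc1cc2O[C@@H](CCc2c(O)c1)c1[c:8]c(c(OC(Oc2ccccc2)=O)c(c1)O)OC[CH:4]=[CH2:2])(=O)c1cc(c(O)c(c1)O)O>>c12cc(OC(=O)c3cc(O)c(O)c(O)c3)cc(c1CC[C@H](O2)c1[c:8]2[CH2:2][CH:4]COc2c(OC(Oc2ccccc2)=O)c(O)c1)O`, and read off the groups around the reacting atoms. What sits at C8? It is a carbon of the aromatic ring, drawn with no hydrogen on it. On one side you find a ring carbon that carries the bicyclic ether, and on the other side a ring carbon that carries an ether oxygen. From that oxygen a methylene group runs to C4, and C4 is double-bonded to C2, a methylene group at the tip of the chain. The aryl carbon and the double bond belong to one molecule.

Which bonds have to change? C2-C8 forms, and C2-C4 turns into a single bond. In the product as drawn, C4 carries the open valence and C2 is a methylene group in the new ring. What happens here is an attack of an aryl radical on an allyl group that makes a six-membered ring.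

Now you can put the open questions. How far apart are C2 and C8 in the transition structure? How much of its change has C2-C4 shown there? The computed structure shows a C2-C8 length of 2.37 Å at the transition state, with C2-C4 of length 1.34 Å in the transition state. For comparison, take C2-C4 at 1.32 Å at the path's start. And the other side of the step? There you read C2-C8 at 1.51 Å in the path's last minimum, beside C2-C4 at 1.49 Å at the path's end.

For the energies that come now, you have the setting: gas-phase electronic energy, with barriers counted from the reactant-side minimum. Behind the structures and energies stands the neural network potential OrbMol v2. How high is the climb? The computation shows a barrier of 5.0 kcal/mol. And where does the step finish? It comes out with a reaction energy that comes to -38.7 kcal/mol between the minima at either end. The path began from one starting conformer. The potential imitates ωB97M-V with def2-TZVPD.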